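Look first at what hangs on the reacting atoms of `CO[C:4](=[CH2:5])[O:7][CH2:6]/[CH:3]=[CH:2]/C(N)=O`. C4 carries a methoxy group and the methylene end C5, and it is tied through O7 to the methylene C6. C6 leads on to C3 and C2, and C2 bears the carboxamide group. What has to happen to reach `CO[C:4]([CH2:5][C@H:2](C(N)=O)[CH:3]=[CH2:6])=[O:7]`? C5-C2 forms and O7-C6 breaks. C4-O7 rises to a double bond and so does C6-C3, while C5-C4 drops to a single bond and C3-C2 drops to a single bond as well. At the transition state the reacting atoms form a ring of six atoms, in the boat shape, with the carbonyl group of the carboxamide s-trans to the reacting C3-C2 double bond.

How high would you put the climb from the structures alone? The forecaster reasoned that the methoxy group would make C5 the nucleophilic end of the new bond. It reasoned, mistakenly, that the carboxamide would make C2 a matched partner (that group in fact makes C3 the electrophilic end of the alkene), and so concluded that the barrier should come below that of an unsubstituted parent. Against this, the forecaster thought that the boat would cost extra over a chair. It also expected the conjugated reactant to start from a stabilised minimum. For the reaction energy, the forecaster argued that trading the old bonds for a carbonyl and a new carbon-carbon bond should pay well, and that the lost conjugation of alkene and amide would take some of this back.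

Now you need a convention: the level is ωB97M-V/def2-TZVP//B3LYP-D3(BJ)/def2-SVP in the gas phase and the energies are given in electronic energy, unless something else is named; a barrier is counted from the reactant at its lowest located minimum. For this saddle point the calculation gives a 27.0 kcal/mol barrier in electronic energy above the reactant at its lowest located minimum at ωB97M-V/def2-TZVP//B3LYP-D3(BJ)/def2-SVP in the gas phase. On the height of the climb, the blind forecast of 30.0 kcal/mol for the barrier in electronic energy above the reactant at its lowest located minimum at ωB97M-V/def2-TZVP//B3LYP-D3(BJ)/def2-SVP in the gas phase came out 3.0 kcal/mol too high. Between the two sides there is a reaction energy of -35.1 kcal/mol in electronic energy between the separate, relaxed molecules of the two sides at ωB97M-V/def2-TZVP//B3LYP-D3(BJ)/def2-SVP in the gas phase. The blind forecast of -23.0 kcal/mol for the reaction energy in electronic energy between the separate, relaxed molecules of the two sides at ωB97M-V/def2-TZVP//B3LYP-D3(BJ)/def2-SVP in the gas phase came out 12.1 kcal/mol too high.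

Is that one barrier the only number you can quote? Change the kind of energy step by step. With zero-point energy you get a 26.0 kcal/mol barrier in electronic energy with zero-point energy above the reactant at its lowest located minimum at ωB97M-V/def2-TZVP//B3LYP-D3(BJ)/def2-SVP in the gas phase. Next comes a 25.5 kcal/mol barrier in enthalpy above the reactant at its lowest located minimum at ωB97M-V/def2-TZVP//B3LYP-D3(BJ)/def2-SVP in the gas phase. The free energy of activation is the free energy of the transition state minus that of the reactant, thermal and entropic terms included. In its harmonic form you find a 27.6 kcal/mol barrier in free energy (harmonic, 1 atm) above the reactant at its lowest located minimum at ωB97M-V/def2-TZVP//B3LYP-D3(BJ)/def2-SVP in the gas phase. Treat the low modes differently, at the other standard state, and you have a 26.8 kcal/mol barrier in free energy (low modes after Grimme, 1 M) above the reactant at its lowest located minimum at ωB97M-V/def2-TZVP//B3LYP-D3(BJ)/def2-SVP in the gas phase.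

What do other levels say on the same geometries? Side by side, with the saddle point and the minima on both sides kept as optimised at B3LYP-D3(BJ)/def2-SVP, the barrier in electronic energy above the reactant at its lowest located minimum in the gas phase comes to 20.9 kcal/mol at B3LYP-D3(BJ)/def2-SVP, 24.5 kcal/mol at PBE0-D3(BJ)/def2-SVP, 24.0 kcal/mol at PBE0-D3(BJ)/def2-TZVP, 27.7 kcal/mol at ωB97X-D/def2-SVP and 27.0 kcal/mol at ωB97M-V/def2-TZVP. Last, the media: going from the gas phase to the SMD (solvation model based on density) continuum model of toluene at B3LYP-D3(BJ)/def2-SVP, in electronic energy, moves the barrier, counted from the reactant at its lowest located minimum, by 0.6 kcal/mol, which counts as about the same. For the second solvent, going from the gas phase to the SMD (solvation model based on density) continuum model of acetonitrile at B3LYP-D3(BJ)/def2-SVP, in electronic energy, raises the barrier, counted from the reactant at its lowest located minimum, by 1.4 kcal/mol.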